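`CO[C:5](=O)[C@@:9]1(C)[CH:1]=[CH:6][CH:8]=[C:4]1OC(C)=O`

The ring carbon C9 carries a methyl group and the ester group, whose carbonyl carbon is C5. Next to C9 stand C4, which bears the acetoxy group, and C1, which bears one hydrogen. The reaction as drawn is `CO[C:5](=O)[C@@:9]1(C)[CH:1]=[CH:6][CH:8]=[C:4]1OC(C)=O>>CO[C:5](=O)[C@@H:1]1[C:9](C)=[C:4](OC(C)=O)[CH:8]=[CH:6]1`.

As drawn, from left to right, this step is a [1,5]-sigmatropic shift of an acyl group around a cyclopentadiene ring.

As drawn, C5-C9 breaks and C5-C1 forms in the same step. C9-C4 rises to a double bond and C6-C8 rises to a double bond, while C1-C6 drops to a single bond and C8-C4 drops to a single bond.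

The forecaster reasoned that the carbonyl pi system of the ester could stabilize the bridging transition state. It reasoned that this would bring the barrier below that of a plain alkyl group. It thought that nothing in the structure would block the approach of C5 to C1. The forecaster expected the step to run downhill. It reasoned that the quaternary carbon would be gone and that C9 and C4 would share a tetrasubstituted double bond in what it mistook for a more conjugated diene, though the diene is only more substituted.

The setting, unless another is named: electronic energy, ωB97M-V/def2-TZVP//B3LYP-D3(BJ)/def2-SVP, the gas phase, with a barrier measured from the reactant at its lowest located minimum. The bare electronic count comes first, with a barrier that comes to 31.9 kcal/mol in electronic energy above the reactant at its lowest located minimum at ωB97M-V/def2-TZVP//B3LYP-D3(BJ)/def2-SVP in the gas phase. The blind forecast of 27.0 kcal/mol for the barrier in electronic energy above the reactant at its lowest located minimum at ωB97M-V/def2-TZVP//B3LYP-D3(BJ)/def2-SVP in the gas phase proved 4.9 kcal/mol too low.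

Zero-point energy is the next kind to consider, with a barrier that comes to 30.4 kcal/mol in electronic energy with zero-point energy above the reactant at its lowest located minimum at ωB97M-V/def2-TZVP//B3LYP-D3(BJ)/def2-SVP in the gas phase. For enthalpy the step has a barrier that comes to 30.3 kcal/mol in enthalpy above the reactant at its lowest located minimum at ωB97M-V/def2-TZVP//B3LYP-D3(BJ)/def2-SVP in the gas phase. Free energy in the harmonic treatment brings a barrier that comes to 30.9 kcal/mol in free energy (harmonic, 1 atm) above the reactant at its lowest located minimum at ωB97M-V/def2-TZVP//B3LYP-D3(BJ)/def2-SVP in the gas phase.

The treatment of low modes after Grimme gives each vibration an entropy between that of a harmonic oscillator and that of a free rotor, the closer to the rotor the softer the vibration, while zero-point energy and enthalpy stay harmonic. With that treatment the free energy shows a barrier that comes to 30.6 kcal/mol in free energy (low modes after Grimme, 1 atm) above the reactant at its lowest located minimum at ωB97M-V/def2-TZVP//B3LYP-D3(BJ)/def2-SVP in the gas phase.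

The standard state is the remaining choice among these kinds. Under the molar standard state the harmonic treatment gives a barrier that comes to 30.9 kcal/mol in free energy (harmonic, 1 M) above the reactant at its lowest located minimum at ωB97M-V/def2-TZVP//B3LYP-D3(BJ)/def2-SVP in the gas phase. The low-mode treatment under that standard state gives a barrier that comes to 30.6 kcal/mol in free energy (low modes after Grimme, 1 M) above the reactant at its lowest located minimum at ωB97M-V/def2-TZVP//B3LYP-D3(BJ)/def2-SVP in the gas phase.

So far the count has started at the reactant at its lowest located minimum. A different starting point yields a barrier that comes to 30.2 kcal/mol in electronic energy above the minimum at the reactant end of the path at ωB97M-V/def2-TZVP//B3LYP-D3(BJ)/def2-SVP in the gas phase.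

The step leads to the product `COC(=O)[C@H]1C=CC(OC(C)=O)=C1C`. The path carries a reaction energy that comes to -2.3 kcal/mol in electronic energy between the minima at the two ends of the path at B3LYP-D3(BJ)/def2-SVP in the gas phase. The same path has a reaction energy that comes to -3.1 kcal/mol in electronic energy between the minima at the two ends of the path at ωB97M-V/def2-TZVP//B3LYP-D3(BJ)/def2-SVP in the gas phase. The step shows a reaction energy that comes to -2.2 kcal/mol in electronic energy between the reactant and the product, each at its lowest located minimum at ωB97M-V/def2-TZVP//B3LYP-D3(BJ)/def2-SVP in the gas phase. The blind forecast of -6.0 kcal/mol for the reaction energy in electronic energy between the reactant and the product, each at its lowest located minimum at ωB97M-V/def2-TZVP//B3LYP-D3(BJ)/def2-SVP in the gas phase proved 3.8 kcal/mol too low.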